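Start with what hangs on the reacting atoms. In `COC[C:1](=[O:6])[CH:2]=[C:4]=[O:7]` the ketone carbon C1 carries a methoxymethyl group and the oxygen O6, and on its other side it is joined to C2, a carbon with one hydrogen; C4 is the ketene carbon, double-bonded to C2 and to O7. In `CS(=O)(=O)/[N:8]=[CH:5]/C` the imine nitrogen N8 carries a methanesulfonyl group, and the imine carbon C5 carries a methyl group and one hydrogen. The product side is one molecule, `COC[C:1]1=[CH:2][C:4](=[O:7])[N:8](S(C)(=O)=O)[C@H:5](C)[O:6]1`. The step drawn here, read from left to right, is a [4+2] cycloaddition of an alpha-oxoketene with an imine to a 2,3-dihydro-1,3-oxazin-4-one.

The product has a six-membered ring of four carbons, one oxygen and one nitrogen. Two new bonds are drawn. O6-C5 forms, joining the ketone oxygen of the first molecule to the imine carbon of the second. C4-N8 forms, joining the ketene carbon to the imine nitrogen. The imine bond C5-N8 drops to a single bond. O6-C1 drops to a single bond, and C2-C4 drops to a single bond too. C1-C2 rises to a double bond, with the methoxymethyl group on C1 and one hydrogen on C2. N8 ends with three single bonds: to C4, to C5 and to the sulfur of the methanesulfonyl group. O6 now stands in the ring as an ether oxygen between C1 and C5. C5 ends with four different groups, namely O6, N8, the methyl group and a hydrogen, and the product is drawn with one configuration at that centre.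

All energies are electronic energies in the gas phase; the two levels differ in how the energy is computed, not in the structures: the geometries are those of B3LYP-D3(BJ)/def2-SVP; reaction energies are differences between the separate, relaxed molecules of the two sides. At B3LYP-D3(BJ)/def2-SVP this step's reaction energy is -36.1 kcal/mol; at ωB97M-V/def2-TZVP it is -31.6 kcal/mol: the reaction energy shifts by +4.5 kcal/mol. In this class, with 40 steps counted, the shift has its median at +5.5 kcal/mol; +2.3 kcal/mol to +6.3 kcal/mol holds eight of ten; among those counted, this step lies inside that span. Given a further step of the class, add 5.5 kcal/mol to its reaction energy at B3LYP-D3(BJ)/def2-SVP to estimate the one at ωB97M-V/def2-TZVP; 3.2 kcal/mol is the margin, as far as that span reaches from the median; the margin is on the shift between the two levels alone, not on how accurate either level is. Applied to this step, the rule turns -36.1 kcal/mol into -30.6 kcal/mol (plus 5.5 kcal/mol), against -31.6 kcal/mol at ωB97M-V/def2-TZVP, a gap of 1.0 kcal/mol, inside the margin.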